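`CC(C)(C)[C@@H:7]1[CH2:8][C:2](=O)[O:6]1`

How high is the barrier for this four-membered ring to come apart, and how much does that number depend on the level of theory?

Let us begin with the bonds. Two ring bonds have to break, C8-C7 and O6-C2. C8-C2 rises to a double bond, and C7-O6 rises to a double bond. You can see this in the whole reaction, `CC(C)(C)[C@@H:7]1[CH2:8][C:2](=O)[O:6]1>>CC(C)(C)[CH:7]=[O:6].O=[C:2]=[CH2:8]`. The ring of the reactant holds four atoms, C7, C8, C2 and O6, and the tert-butyl group stands on C7. C7 stays joined to O6 and ends up in `CC(C)(C)C=O`, while C2 stays joined to C8 and ends up in `C=C=O`.

The saddle point and the minima on both sides were optimised at B3LYP-D3(BJ)/def2-SVP in the gas phase. Every other level is a single point on those geometries. That leaves two questions open. How high is the barrier, and what does the breakup cost? And how far does each answer differ from level to level?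

Barriers are counted from the reactant at its lowest located minimum; unless something else is named they are given in electronic energy, in the gas phase, at B3LYP-D3(BJ)/def2-SVP. For this step the calculation finds a 52.4 kcal/mol barrier in electronic energy above the reactant at its lowest located minimum at B3LYP-D3(BJ)/def2-SVP in the gas phase. Beside it stands a 31.1 kcal/mol reaction energy in electronic energy between the separate, relaxed molecules of the two sides at B3LYP-D3(BJ)/def2-SVP in the gas phase.

Now hold the structures fixed and change the level. On the same structures the step carries a 60.9 kcal/mol barrier in electronic energy above the reactant at its lowest located minimum at ωB97X-D/def2-SVP//B3LYP-D3(BJ)/def2-SVP in the gas phase. The two sides are then apart by a 36.6 kcal/mol reaction energy in electronic energy between the separate, relaxed molecules of the two sides at ωB97X-D/def2-SVP//B3LYP-D3(BJ)/def2-SVP in the gas phase. Going from B3LYP-D3(BJ)/def2-SVP to ωB97X-D/def2-SVP//B3LYP-D3(BJ)/def2-SVP, in electronic energy in the gas phase, raises the barrier, counted from the reactant at its lowest located minimum, by 8.5 kcal/mol.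

The next level keeps that name and changes the basis set. Here the step carries a 58.0 kcal/mol barrier in electronic energy above the reactant at its lowest located minimum at ωB97X-D/6-311+G(d,p)//B3LYP-D3(BJ)/def2-SVP in the gas phase. Its companion for the two sides is a 31.6 kcal/mol reaction energy in electronic energy between the separate, relaxed molecules of the two sides at ωB97X-D/6-311+G(d,p)//B3LYP-D3(BJ)/def2-SVP in the gas phase. Going from B3LYP-D3(BJ)/def2-SVP to ωB97X-D/6-311+G(d,p)//B3LYP-D3(BJ)/def2-SVP, in electronic energy in the gas phase, raises the barrier, counted from the reactant at its lowest located minimum, by 5.6 kcal/mol.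

Another functional on that basis set comes next. The saddle point now stands at a 56.6 kcal/mol barrier in electronic energy above the reactant at its lowest located minimum at M06-2X/6-311+G(d,p)//B3LYP-D3(BJ)/def2-SVP in the gas phase. For the two sides we read a 30.7 kcal/mol reaction energy in electronic energy between the separate, relaxed molecules of the two sides at M06-2X/6-311+G(d,p)//B3LYP-D3(BJ)/def2-SVP in the gas phase. Going from B3LYP-D3(BJ)/def2-SVP to M06-2X/6-311+G(d,p)//B3LYP-D3(BJ)/def2-SVP, in electronic energy in the gas phase, raises the barrier, counted from the reactant at its lowest located minimum, by 4.2 kcal/mol.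

One level remains. With it the saddle point stands at a 55.4 kcal/mol barrier in electronic energy above the reactant at its lowest located minimum at PBE0-D3(BJ)/def2-TZVP//B3LYP-D3(BJ)/def2-SVP in the gas phase. The two sides come with a 34.9 kcal/mol reaction energy in electronic energy between the separate, relaxed molecules of the two sides at PBE0-D3(BJ)/def2-TZVP//B3LYP-D3(BJ)/def2-SVP in the gas phase. Going from B3LYP-D3(BJ)/def2-SVP to PBE0-D3(BJ)/def2-TZVP//B3LYP-D3(BJ)/def2-SVP, in electronic energy in the gas phase, raises the barrier, counted from the reactant at its lowest located minimum, by 3.0 kcal/mol.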